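Start with the groups in `C[C:1](C)=[S+:6][O-:7].CC[C:4]#[C:2]C(=O)OC>>CC[C:4]1=[C:2](C(=O)OC)[C:1](C)(C)[S:6][O:7]1`. C1 carries two methyl groups and a double bond to S6, and S6 carries O7. On the alkyne, C2 bears the methyl ester group and C4 bears the ethyl group.

The step drawn here, read from left to right, is a 1,3-dipolar cycloaddition of a sulfine (a thiocarbonyl oxide) to an alkyne.

C1-C2 forms and O7-C4 forms, closing a five-membered ring of C1, C2, C4, O7 and S6. C1-S6 drops to a single bond, and C2-C4 ends as the double bond of the ring.

The forecaster reasoned that the two methyl groups on C1 would help the sulfine interact with the electron-poor alkyne. It expected the same methyl groups to get in the way at the forming C1-C2 bond next to the ester group. The ethyl group on C4 should add to that trouble at the forming O7-C4 bond. The forecaster assumed that an alkyne would cost somewhat more to distort than an alkene. The forecaster concluded that the barrier would be somewhat higher than with an alkene partner.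

For the energy of the whole step, the forecaster reasoned that the carbon-sulfur pi bond of the sulfine would be weak and easily given up. It expected two strong new sigma bonds to pay for the lost alkyne pi bond. The remaining double bond should also gain from conjugation with the ester group. The weak sulfur-oxygen single bond would count against this. The forecaster concluded that the step would run clearly downhill.

Now the height of the barrier. What follows is electronic energy at ωB97M-V/def2-TZVP on geometries from B3LYP-D3(BJ)/def2-SVP in the gas phase wherever nothing else is named, with each barrier counted from the separated molecules. For this ring closure, the calculation finds a barrier in electronic energy above the separated molecules at ωB97M-V/def2-TZVP//B3LYP-D3(BJ)/def2-SVP in the gas phase that comes to 17.2 kcal/mol. The blind forecast of 18.0 kcal/mol for the barrier in electronic energy above the separated molecules at ωB97M-V/def2-TZVP//B3LYP-D3(BJ)/def2-SVP in the gas phase came out 0.8 kcal/mol too high, which counts as a hit.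

One saddle point can carry several numbers, and here the geometries stay fixed while the energy method changes. The barrier in electronic energy above the separated molecules in the gas phase, always with the saddle point and the minima on both sides as optimised at B3LYP-D3(BJ)/def2-SVP, comes to 6.9 kcal/mol at B3LYP-D3(BJ)/def2-SVP, 11.7 kcal/mol at M06-2X/6-311+G(d,p), 15.0 kcal/mol at ωB97X-D/6-311+G(d,p), 12.0 kcal/mol at ωB97X-D/def2-SVP and 17.2 kcal/mol at ωB97M-V/def2-TZVP.

Three of those methods can be set one at a time against the one that built the geometries. In electronic energy in the gas phase, the change from B3LYP-D3(BJ)/def2-SVP to M06-2X/6-311+G(d,p)//B3LYP-D3(BJ)/def2-SVP raises the barrier, counted from the separated molecules, by 4.9 kcal/mol. In the same comparison, in electronic energy in the gas phase, the change from B3LYP-D3(BJ)/def2-SVP to ωB97X-D/def2-SVP//B3LYP-D3(BJ)/def2-SVP raises the barrier, counted from the separated molecules, by 5.2 kcal/mol. The third case reads alike: in electronic energy in the gas phase, the change from B3LYP-D3(BJ)/def2-SVP to ωB97X-D/6-311+G(d,p)//B3LYP-D3(BJ)/def2-SVP raises the barrier, counted from the separated molecules, by 8.2 kcal/mol.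

Where does the step lead? The ring closure delivers a -47.1 kcal/mol reaction energy in electronic energy between the minima at the two ends of the path at ωB97M-V/def2-TZVP//B3LYP-D3(BJ)/def2-SVP in the gas phase. The same path shows a -55.1 kcal/mol reaction energy in electronic energy between the minima at the two ends of the path at B3LYP-D3(BJ)/def2-SVP in the gas phase. The step also has a -56.0 kcal/mol reaction energy in electronic energy between the separate, relaxed molecules of the two sides at ωB97M-V/def2-TZVP//B3LYP-D3(BJ)/def2-SVP in the gas phase. The blind forecast of -40.0 kcal/mol for the reaction energy in electronic energy between the separate, relaxed molecules of the two sides at ωB97M-V/def2-TZVP//B3LYP-D3(BJ)/def2-SVP in the gas phase came out 16.0 kcal/mol too high.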